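How high is the barrier when the aromatic rings of this molecule swing past one another? We start at the board and draw it: `COc1c[cH:2][c:1](-[c:3]2[o:6]nc[c:8]2-[c:9]2ccccc2Cl)[c:7]2[cH:5]cccc12`. What happens here is the passage of two joined aromatic rings through a common plane. We read the drawing from one end to the other. At one end lies a naphthalene, with a methoxy group on the carbon across the ring from C1. In the middle sits an isoxazole, a five-membered ring holding oxygen and nitrogen side by side, attached through C3. At the far end we find a phenyl ring, with a chlorine on the carbon beside C9, the atom that links this ring to the isoxazole. We also mark C5, the carbon that bears H5, beside C7 in the other ring of the naphthalene. A neural network potential named OrbMol v2 provided structures and energies. Now we look at the atoms that flank the hinge, as they decide what must slide past what. Around C3-C1, O6 is bare, C8 bears an aryl ring, C2 bears a hydrogen and C7 belongs to a fused ring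

The drawing gives us connectivity and leaves the shape open, so we write our questions beside it. Which atoms face each other when the rings pass through the plane? In the flat form C8 lines up with C2, and O6 with C7 Which atoms come nearest in each of those meetings? Where C8 passes C2, the nearest approach is C9···H2 at 2.33 Å Where O6 passes C7, the nearest approach is O6···H5 at 2.07 Å How far does the hinge swing on its way across? The twist about C3-C1 moves from about 50° in the first minimum to 2° in the transition state and to about 55° in the second minimum The torsion C8-C3-C1-C7 measures 178° at the saddle Does the hinge bond stretch under the passage? C3-C1 keeps the value 1.47 Å from start to end Does the outer angle at C3 open up? The angle C8-C3-C1 moves from 131° through 133° in the transition structure to 132° And does the chlorophenyl ring sit still while all this goes on? C8-C9 turns as well on the way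

We pause here to note where these shapes come from. The potential was fitted to ωB97M-V/def2-TZVPD. With the geometry on the board, we turn to the energies. The scale is gas-phase electronic energy, from the starting form. The passage costs a 4.2 kcal/mol barrier. The path started from one initial conformer. How do the two minima compare? End minus start is 0.0 kcal/mol, too little to call one the lower We draw a boundary around all of this before we put down the pen. Only this passage was computed, not the one that brings C8 past C7.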